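Start with what the drawings show. The first partner, `C/[N+:8]([CH2-:2])=[CH:7]/C#N`, has a positively charged nitrogen, N8, which carries a methyl group and sits between two carbons. One of them, C2, is a bare methylene end drawn with the negative charge. The other, C7, carries one hydrogen and a cyano group. The second partner, `O=C(C(F)(F)F)[CH:3]=[CH2:5]`, is an alkene. Its inner carbon, C3, is attached directly to a ketone carbonyl that bears a trifluoromethyl group, while its outer carbon, C5, is an unsubstituted methylene end.

The product is `C[N:8]1[CH2:2][CH2:5][C@H:3](C(=O)C(F)(F)F)[C@@H:7]1C#N`, a saturated five-membered ring with one nitrogen in it. To get there, C7-C3 forms and C2-C5 forms. In the drawings C3-C5 and N8-C7 each drop to a single bond, and the formal charges on C2 and N8 are gone. Note how the ends are paired: the two unsubstituted methylene carbons join each other, and the two carbons that carry the cyano group and the acyl group become neighbours in the ring. The transition state located for this pairing is the exo one, with the enone in its s-cis form.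

That leaves several things open. Do the two new bonds close side by side, or one after the other? Where along the way does the transition state lie? How high is the barrier? And what does the molecule look like in the middle and at the end of the bond changes?

One definition is needed to talk about progress: by bond order is meant the Wiberg bond order in the IAO basis. On the matter of sequence, the calculation finds that along the path C2-C5 changes before C7-C3. As for the general shape, the path runs in one stage.

Next the saddle point. On its location, the transition state comes at 7% of the stretch of the path in which the bonds change.

Before any energy, the convention: barriers are counted from the complex of the two partners; unless something else is named they are given in electronic energy, in the gas phase, at B3LYP-D3(BJ)/def2-SVP. The path itself has a barrier of 0.2 kcal/mol in electronic energy above the complex of the two partners at B3LYP-D3(BJ)/def2-SVP in the gas phase. A single-point energy on the same geometries yields a barrier of 1.0 kcal/mol in electronic energy above the complex of the two partners at ωB97M-V/def2-TZVP//B3LYP-D3(BJ)/def2-SVP in the gas phase.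

Now walk past the saddle point toward the ring. The thing to watch is the pair of carbon-carbon distances, the one between the two methylene ends and the one between the two substituted carbons, along with the energy counted from the complex. In the middle of the walk, 50% into the stretch of the path in which the bonds change, the electronic energy at B3LYP-D3(BJ)/def2-SVP in the gas phase stands at 13.4 kcal/mol below the complex of the two partners; C7-C3 is 2.54 Å long (bond order 0.35), C2-C5 is 1.70 Å long (0.85).

What remains is to see where the contact between the cyano-bearing carbon and the acyl-bearing carbon stands when the bond changes are all but over, and what the energy is there. At the product end, 99% into that stretch the energy stands at -37.8 kcal/mol; C7-C3 is 1.74 Å long (bond order 0.82), C2-C5 is 1.56 Å long (0.98).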